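Here is the reaction as drawn: `F[C:1]F.C[C:5](C=O)=[CH2:6]>>C[C@:5]1(C=O)[C:1](F)(F)[CH2:6]1`. What sits at the reacting atoms? You find two fluorine atoms on C1, a methyl group and a formyl group on C5, and two hydrogens on C6, a methylene end. As drawn, from left to right, this step is an addition of a singlet carbene to an alkene (cyclopropanation). Who are the partners? On the left stands the carbene `F[C:1]F`, whose C1 has just two bonds, both to fluorine, and carries no formal charge as drawn. Beside it you have the alkene `[CH2:6]=[C:5](C)C=O`, with its double bond between C5 and C6. And what changes on the way to the right? C1-C6 forms, C1-C5 forms, and C6-C5 drops to a single bond; no bond breaks outright. The product `C[C@@:5]1(C=O)[CH2:6][C:1]1(F)F` is a cyclopropane, a ring of three carbons. Its C5 has four different neighbours and is a stereocentre, drawn as a single enantiomer.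

The geometries come from B3LYP-D3(BJ)/def2-SVP and stay the same at both levels; the energies are electronic, in the gas phase; a reaction energy is the difference between the separate, relaxed molecules of the two sides. The reaction energy of this step is -52.6 kcal/mol at B3LYP-D3(BJ)/def2-SVP, -47.6 kcal/mol at ωB97M-V/def2-TZVP, a shift of +5.0 kcal/mol. For this class (153 counted steps), the same change of level shifts the reaction energy by +5.1 kcal/mol in the median, by +3.3 kcal/mol to +5.7 kcal/mol in eight of ten; among those counted, this step lies inside that span. On a further step of the class, the class's rule gives that step's reaction energy at ωB97M-V/def2-TZVP as the one at B3LYP-D3(BJ)/def2-SVP plus 5.1 kcal/mol; 1.8 kcal/mol is the margin (how far that span reaches from its median); the margin tells how well the one level can stand in for the other in this class, not how accurate either is. This step by the rule: -52.6 kcal/mol plus 5.1 kcal/mol comes to -47.5 kcal/mol; the calculation at ωB97M-V/def2-TZVP has -47.6 kcal/mol, a gap of 0.1 kcal/mol, inside the margin; the rule aside, 5.0 kcal/mol separates the value at B3LYP-D3(BJ)/def2-SVP from the value at ωB97M-V/def2-TZVP.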